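`C[C:4]1=[CH:9]C[CH:3]=[CH:7]1.N#C[CH:6]=[CH2:1]`

Let us start at the board with the bonds. C9-C6 forms and C3-C1 forms, and these two new bonds join the diene `C[C:4]1=[CH:9]C[CH:3]=[CH:7]1` to the alkene `[CH2:1]=[CH:6]C#N`. Within the diene, C9-C4 drops to a single bond and C7-C3 drops to a single bond, while C4-C7 rises to a double bond. In the alkene, C6-C1 drops to a single bond. With labels the whole step is `C[C:4]1=[CH:9]C[CH:3]=[CH:7]1.N#C[CH:6]=[CH2:1]>>C[C:4]1=[CH:7][C@@H:3]2C[C@H:9]1[C@@H:6](C#N)[CH2:1]2`.

Now we read off who carries what. C4 bears the methyl group, and its neighbour C9 is one terminus of the diene. C3 is the other terminus, and a methylene group links C3 and C9, so the diene is a ring of five carbons as drawn. In the alkene, C6 carries the cyano group and C1 is the methylene end. The substituted carbon C6 binds to C9, next to the methyl-bearing C4, and C1 binds to C3. The product `CC1=C[C@@H]2C[C@H]1[C@@H](C#N)C2` is bicyclic, with the methylene group as the bridge.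

At the saddle point the reacting atoms C1, C3, C7, C4, C9 and C6 form a ring of six atoms, and the arrangement is exo. The saddle point and the minima on both sides are optimised at B3LYP-D3(BJ)/def2-SVP, and every other level is a single point on those structures.

So what is open for us? How high is the barrier at the level of the geometries? What does each of the other levels give for it? And by how much does each differ from the first?

We need a convention for the energies: barriers are counted from the separated molecules; unless something else is named they are given in electronic energy, in the gas phase, at B3LYP-D3(BJ)/def2-SVP. For this cycloaddition we then have a barrier in electronic energy above the separated molecules at B3LYP-D3(BJ)/def2-SVP in the gas phase that comes to 8.7 kcal/mol. Next on the board we write a barrier in electronic energy above the separated molecules at B3LYP/6-31G(d)//B3LYP-D3(BJ)/def2-SVP in the gas phase that comes to 16.8 kcal/mol. Beneath it comes a barrier in electronic energy above the separated molecules at M06-2X/def2-TZVP//B3LYP-D3(BJ)/def2-SVP in the gas phase that comes to 13.4 kcal/mol. The column of barriers closes with a barrier in electronic energy above the separated molecules at ωB97X-D/def2-TZVP//B3LYP-D3(BJ)/def2-SVP in the gas phase that comes to 15.4 kcal/mol.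

The reaction energies get a column of their own. The calculation finds a -29.7 kcal/mol reaction energy in electronic energy between the separate, relaxed molecules of the two sides at B3LYP-D3(BJ)/def2-SVP in the gas phase. Beside it stands a -22.9 kcal/mol reaction energy in electronic energy between the separate, relaxed molecules of the two sides at B3LYP/6-31G(d)//B3LYP-D3(BJ)/def2-SVP in the gas phase. Then we note a -30.1 kcal/mol reaction energy in electronic energy between the separate, relaxed molecules of the two sides at M06-2X/def2-TZVP//B3LYP-D3(BJ)/def2-SVP in the gas phase. The column ends with a -31.3 kcal/mol reaction energy in electronic energy between the separate, relaxed molecules of the two sides at ωB97X-D/def2-TZVP//B3LYP-D3(BJ)/def2-SVP in the gas phase.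

Now the shifts of the barrier, in the same order of levels. Set against B3LYP-D3(BJ)/def2-SVP, B3LYP/6-31G(d)//B3LYP-D3(BJ)/def2-SVP raises the barrier, counted from the separated molecules, by 8.0 kcal/mol, both in electronic energy in the gas phase. Set against B3LYP-D3(BJ)/def2-SVP, M06-2X/def2-TZVP//B3LYP-D3(BJ)/def2-SVP raises the barrier, counted from the separated molecules, by 4.6 kcal/mol, both in electronic energy in the gas phase. Set against B3LYP-D3(BJ)/def2-SVP, ωB97X-D/def2-TZVP//B3LYP-D3(BJ)/def2-SVP raises the barrier, counted from the separated molecules, by 6.7 kcal/mol, both in electronic energy in the gas phase.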